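In the open-chain reactant `C/[C:7](O)=[C:3](N)\[C:8](O)=[CH:4]/C` four carbon atoms form a chain, C7, C3, C8 and C4, with double bonds drawn between C7 and C3 and between C8 and C4. C7 carries a methyl group and a hydroxy group. C3 carries the amino group. C8 carries the second hydroxy group, and C4 carries a hydrogen atom and a methyl group. In the product `C[C@@:7]1(O)[C:3](N)=[C:8](O)[C@@H:4]1C` the two ends of the chain are joined, so a ring of four carbon atoms closes. C7-C4 forms as the new bond. C3-C7 drops to a single bond and C8-C4 drops to a single bond. C8-C3 rises to a double bond. No bond is broken outright, and the four reacting atoms make up the ring of the transition state.

From the structures alone, the forecaster reasoned that this is a ring closure of a diene to a cyclobutene with a single transition state. Since nothing has to break, it expected one smooth passage, in which the new bond would form as the double bonds shift. The forecaster judged the closure to be energetically costly, since a four-membered ring would replace two conjugated double bonds with one. It reasoned that the new bond would be made only near the end, so the transition state should resemble the product. The forecaster thought that the substituted ends and the loss of conjugation with the hydroxy and amino groups would push the barrier above that of an unsubstituted diene, but it was mistaken about which groups lose conjugation: only the hydroxy group on C7 does, while the others stay on a double bond.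

Two conventions are needed to follow the path. For the energies, barriers are counted from the minimum at the reactant end of the path; unless something else is named they are given in electronic energy, in the gas phase, at B3LYP-D3(BJ)/def2-SVP. For the bonding, by bond order is meant the Wiberg bond order in the IAO basis, by charge the IAO charge.

The quantity to watch is the separation of the two chain ends. The calculation gives a starting picture of them: at 2% of the stretch of the path in which the bonds change the electronic energy at B3LYP-D3(BJ)/def2-SVP in the gas phase is 17.9 kcal/mol above the minimum at the reactant end of the path, with C7-C4 at 2.77 Å (bond order 0.09). On the number of stages: the blind forecast that the path would run in one stage holds: the path runs in one stage.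

Where does the summit of the path lie? According to the calculation, the transition state comes at 57% of the stretch of the path in which the bonds change. On its position: the blind forecast that the transition state would be late does not hold: judged by how far the bond changes have come, the transition state is central. The calculation gives for this summit a barrier of 37.2 kcal/mol in electronic energy above the minimum at the reactant end of the path at B3LYP-D3(BJ)/def2-SVP in the gas phase. A single-point energy on the same geometry gives a barrier of 39.1 kcal/mol in electronic energy above the minimum at the reactant end of the path at ωB97M-V/def2-TZVP//B3LYP-D3(BJ)/def2-SVP in the gas phase. On the height: the blind forecast of 41.0 kcal/mol for the barrier in electronic energy above the minimum at the reactant end of the path at B3LYP-D3(BJ)/def2-SVP in the gas phase came out 3.8 kcal/mol too high.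

Beyond the summit the same pair of atoms remains the thing to look at, now on the product side of the path. In the calculation, at 75% of the stretch of the path in which the bonds change the electronic energy at B3LYP-D3(BJ)/def2-SVP in the gas phase is 32.7 kcal/mol above the minimum at the reactant end of the path, with C7-C4 at 2.00 Å (bond order 0.67).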